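`CC(=O)OCC[C:2](=[O:6])[CH2:1][SiH3:7]>>CC(=O)OCC[C:2]([O:6][SiH3:7])=[CH2:1]`

`COC(=O)CC[C:2](=[O:6])[CH2:1][SiH3:7]>>COC(=O)CC[C:2]([O:6][SiH3:7])=[CH2:1]`

Each of the two reactions drawn here, read from left to right, is a 1,3-shift of a silyl group from carbon to oxygen.

Common to the acetoxymethyl member and the (methoxycarbonyl)methyl member is the reacting core: a ketone whose carbonyl carbon C2 carries the oxygen O6 and the methylene carbon C1, with C1 bonded in turn to the silicon Si7 of a silyl group. In both reactions Si7-O6 forms and Si7-C1 breaks, and the silyl group ends on O6. In the same step C1-C2 rises to a double bond and C2-O6 drops to a single bond. On its other side C2 is bonded to an unlabelled methylene, and this methylene carries the one group that differs. In the acetoxymethyl member that group is a second methylene joined to the oxygen of an acetate ester. In the (methoxycarbonyl)methyl member it is a second methylene joined to the carbonyl carbon of a methyl ester. The changed group thus sits further off: its point of attachment is the carbon next to C2, itself no reacting atom. The products are silyl enol ethers, in which C1 is a terminal methylene doubly bonded to C2 and O6 links C2 to Si7.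

A barrier means, for both members, the height above the reactant at its lowest located minimum; the barriers are given in electronic energy, in the gas phase; one set of geometries, from B3LYP-D3(BJ)/def2-SVP, serves both levels; at 1.0 kcal/mol or less a gap counts as too close to call. At B3LYP/def2-SVP the calculation gives 30.8 kcal/mol for the acetoxymethyl member and 32.7 kcal/mol for the (methoxycarbonyl)methyl member; between the two lies a gap of 1.9 kcal/mol, the acetoxymethyl member being the lower. The acetoxymethyl member comes to a barrier of 31.4 kcal/mol at B3LYP-D3(BJ)/def2-SVP, the (methoxycarbonyl)methyl member to one of 32.2 kcal/mol, a gap of 0.8 kcal/mol: too close to call. The acetoxymethyl member's barrier moves by +0.6 kcal/mol from B3LYP/def2-SVP to B3LYP-D3(BJ)/def2-SVP, the (methoxycarbonyl)methyl member's by -0.5 kcal/mol: the gap (the (methoxycarbonyl)methyl member's barrier less the acetoxymethyl member's) goes from +1.9 kcal/mol to +0.8 kcal/mol and so moves by 1.1 kcal/mol. Across 196 counted pairs of 185 reactions in this class, the median size of a barrier's move is 0.7 kcal/mol, that of a gap's move 0.5 kcal/mol; 1.2 kcal/mol or less is the move of eight gaps in ten; the order that is called at B3LYP/def2-SVP, in 139 pairs, stands at B3LYP-D3(BJ)/def2-SVP in 109, is turned round in 2 and is too close to call in 28; this pair is one of those counted. Should a further pair of this class come up, take the gap at B3LYP/def2-SVP as the estimate of the gap at B3LYP-D3(BJ)/def2-SVP, usually to within 1.2 kcal/mol; the barriers themselves move somewhat further: 0.7 kcal/mol in the median against 0.5 kcal/mol, less than twice as far; these numbers are on the change of level alone, not on how true either level is. For this pair the gap's move is 1.1 kcal/mol: within the 1.2 kcal/mol that covers eight cases of ten; and the order that is called at B3LYP/def2-SVP cannot be called at B3LYP-D3(BJ)/def2-SVP.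

How often such an estimate holds was counted on some computed cases of the class; for further cases it may hold less often.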